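`C[NH:4][C:7](=O)[N:6]=[CH2:5]`

Let us start with the ring in which the bonds change: at the saddle point the reacting atoms N4, C5, N6 and C7 form a ring of four atoms. We draw the starting molecule, `C[NH:4][C:7](=O)[N:6]=[CH2:5]`. N4 carries a methyl group and a hydrogen and is bonded to the carbonyl carbon C7. C7 is bonded on its other side to N6, and N6 is doubly bonded to the methylene carbon C5. In the drawing, then, N4 and C5 are the two ends of a chain of four atoms.

Now the product, `C[NH:4][CH2:5][N:6]=[C:7]=O`. N4 has left C7 and is attached to C5. Reading the two drawings side by side, C5-N4 forms and N4-C7 breaks. C5-N6 drops to a single bond, and N6-C7 rises to a double bond. The methylamino group migrates from one end of the chain to the other, and C7 ends up doubly bonded to both N6 and its oxygen.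

The saddle point and the minima on both sides of it come from one optimisation, at B3LYP-D3(BJ)/def2-SVP. What we want to know next is an energy, and before any value goes on the board we fix the convention: unless something else is named, an energy here is an electronic energy at B3LYP-D3(BJ)/def2-SVP in the gas phase, and a barrier is counted from the minimum at the reactant end of the path.

How high is the climb to the four-atom ring? Where does the product minimum lie against the reactant minimum? And what do the other levels give as single points on those same structures?

For the geometry's own level, the calculation finds a barrier of 49.6 kcal/mol in electronic energy above the minimum at the reactant end of the path at B3LYP-D3(BJ)/def2-SVP in the gas phase. Between the two ends we have a 1.7 kcal/mol reaction energy in electronic energy between the minima at the two ends of the path at B3LYP-D3(BJ)/def2-SVP in the gas phase.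

We take next the level with the neighbouring name. Here we get a barrier of 50.3 kcal/mol in electronic energy above the minimum at the reactant end of the path at B3LYP/def2-SVP//B3LYP-D3(BJ)/def2-SVP in the gas phase, alongside a 2.0 kcal/mol reaction energy in electronic energy between the minima at the two ends of the path at B3LYP/def2-SVP//B3LYP-D3(BJ)/def2-SVP in the gas phase. Set against the starting level, going from B3LYP-D3(BJ)/def2-SVP to B3LYP/def2-SVP//B3LYP-D3(BJ)/def2-SVP, in electronic energy in the gas phase, moves the barrier, counted from the minimum at the reactant end of the path, by 0.6 kcal/mol, which counts as about the same.

Then the remaining level on our board. Its single points yield a barrier of 51.1 kcal/mol in electronic energy above the minimum at the reactant end of the path at M06-2X/def2-TZVP//B3LYP-D3(BJ)/def2-SVP in the gas phase, with a 1.1 kcal/mol reaction energy in electronic energy between the minima at the two ends of the path at M06-2X/def2-TZVP//B3LYP-D3(BJ)/def2-SVP in the gas phase. For the shift, going from B3LYP-D3(BJ)/def2-SVP to M06-2X/def2-TZVP//B3LYP-D3(BJ)/def2-SVP, in electronic energy in the gas phase, raises the barrier, counted from the minimum at the reactant end of the path, by 1.5 kcal/mol.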